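What can be read off the drawings before any number is asked for? Both `N#Cc1cccc([C@H:6]2[CH2:9][CH:5]=[N:4]2)c1` and `Fc1ccc([C@@H:6]2[CH2:9][CH:5]=[N:4]2)cc1` are four-membered rings of N4, C5, C9 and C6, with a double bond between C5 and N4. C6 carries the aryl ring, and that ring carries the one change: a cyano group at the meta position in the 3-cyanophenyl member, a fluorine at the para position in the 4-fluorophenyl member. Neither group stands on an atom that gains or loses a bond, nor next to one; each sits further off, on the ring attached to C6. In each molecule C9-C6 breaks, C9-C5 rises to a double bond, N4-C6 rises to a double bond and C5-N4 drops to a single bond. The drawn ends are `C=C/N=C/c1cccc(C#N)c1` and `C=C/N=C/c1ccc(F)cc1`.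

What should a change this remote do? The forecaster pictured C6 with a mild deficiency of electrons at the transition state. It reasoned that a para fluorine would stabilise that centre slightly. It expected the meta cyano group to pull density away and very slightly raise the barrier. The forecaster thought both effects would be small, since each would have to pass through a full ring. The forecaster concluded that the 4-fluorophenyl member would sit marginally below the 3-cyanophenyl member, but that the two barriers would be effectively the same.

What follows is electronic energy at ωB97M-V/def2-TZVP on geometries from B3LYP-D3(BJ)/def2-SVP in the gas phase wherever nothing else is named, with each barrier counted from the reactant at its lowest located minimum. The blind forecast that the two barriers would come out about the same does not hold: the barrier in electronic energy above the reactant at its lowest located minimum at ωB97M-V/def2-TZVP//B3LYP-D3(BJ)/def2-SVP in the gas phase for the 4-fluorophenyl member, 29.4 kcal/mol, is lower than that for the 3-cyanophenyl member, 30.5 kcal/mol. On the size of the gap, the blind forecast of 0.6 kcal/mol for the gap between the two barriers in electronic energy above the reactant at its lowest located minimum at ωB97M-V/def2-TZVP//B3LYP-D3(BJ)/def2-SVP in the gas phase came out 0.5 kcal/mol too small.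

What does the change of group do to the barrier? The barrier in electronic energy above the reactant at its lowest located minimum at ωB97M-V/def2-TZVP//B3LYP-D3(BJ)/def2-SVP in the gas phase of the 3-cyanophenyl member lies 1.1 kcal/mol above that of the 4-fluorophenyl member.

A sceptic now wants to see the transition states themselves. The bond to ask about stands at C6, the carbon that carries the aryl ring: C9-C6, the one that breaks. By bond order is meant the Wiberg bond order in the IAO basis, at B3LYP-D3(BJ)/def2-SVP. How far has C9-C6 come in each member? The share of its change in bond order that C9-C6 has made at the transition state of the 4-fluorophenyl member, 44%, and that at the transition state of the 3-cyanophenyl member, 44%, are about the same. And where does each saddle point stand on its path? The transition state is central in both members.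

Where does each step end? The reaction energy in electronic energy between the separate, relaxed molecules of the two sides at ωB97M-V/def2-TZVP//B3LYP-D3(BJ)/def2-SVP in the gas phase for the 3-cyanophenyl member, -8.5 kcal/mol, is higher than that for the 4-fluorophenyl member, -9.6 kcal/mol.

A sceptic also wants each barrier read a second time. The barrier in electronic energy above the reactant at its lowest located minimum at B3LYP-D3(BJ)/def2-SVP in the gas phase for the 4-fluorophenyl member, 25.5 kcal/mol, is lower than that for the 3-cyanophenyl member, 26.6 kcal/mol.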